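`C[C@@H:7]1[CH:5]=[C:6](c2ccncc2)[CH2:2][C:4](=O)[O:1]1`

Two substituents of the lactone as drawn deserve attention at the outset. C7 carries a methyl group and a hydrogen, is the one stereocentre of the molecule, and is bonded to the ring oxygen O1 and to the alkene carbon C5. C5 and C6 share the one carbon-carbon double bond of the lactone ring, and C6 bears the pyridyl group. Next to C6 stands C2, a methylene, and C2 is bonded to C4, the carbonyl carbon, which is bonded in turn to O1. The lactone ring has six members.

Written out with labels on the reacting atoms, the step is `C[C@@H:7]1[CH:5]=[C:6](c2ccncc2)[CH2:2][C:4](=O)[O:1]1>>C/[CH:7]=[CH:5]\[C:6](c1ccncc1)=[CH2:2].O=[C:4]=[O:1]`. As drawn, from left to right, this step is a retro-hetero-Diels-Alder loss of carbon dioxide from a 3,6-dihydro-2-pyranone to a diene.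

The bonds that must change can be read directly from the two sides of the arrow. Two bonds break, C2-C4 and C7-O1. C2-C6 and C5-C7 each rise to a double bond, O1-C4 rises to a double bond, and C6-C5 drops to a single bond. On the right the four carbons C7, C5, C6 and C2 form the diene, still carrying the methyl group on C7 and the pyridyl group on C6, while C4 and O1 leave with the carbonyl oxygen as carbon dioxide. Neither substituent takes part in any bond that changes, yet both sit on atoms of the reacting chain. Several questions arise from this drawing: in which sequence do C2-C4 and C7-O1 go, where on the path does the top lie, and how high is it?

From these groups alone, one would expect the two cleavages to be unequal. C7-O1 should lengthen first, because oxygen could take up electron density in a carboxylate-like fragment and the methyl group and the alkene could stabilise C7. The forecaster reasoned that cleaving C2-C4 would pay off only once the carbon dioxide fragment was nearly formed, so that bond would follow. The forecaster concluded that a single transition state would carry the path in one stage. The forecaster mistakenly counted on a gain of conjugation with the pyridyl group, which is already conjugated with the alkene in the lactone, and reasoned that this supposed gain and that of carbon dioxide should put that transition state midway, with both bonds stretched and neither gone. The forecaster inferred its barrier from the strong heating that such an extrusion would need.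

The calculation follows the atoms from the lactone to the two products. One convention governs the energies below: what follows is electronic energy at B3LYP-D3(BJ)/def2-SVP in the gas phase wherever nothing else is named, with each barrier counted from the minimum at the reactant end of the path. By bond order is meant the Wiberg bond order in the IAO basis, by charge the IAO charge. The account now goes along the path from the lactone end toward the products, stopping at two points.

The two bonds to watch are C2-C4 and C7-O1, the pair that break. The first point to inspect is one on the climb, with the lengths of both bonds and their orders side by side. 49% into the stretch of the path in which the bonds change, the electronic energy at B3LYP-D3(BJ)/def2-SVP in the gas phase stands at 42.6 kcal/mol above the minimum at the reactant end of the path; C2-C4 is 1.70 Å long (bond order 0.72), C7-O1 is 2.20 Å long (0.32).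

Where, then, does the saddle point lie on this stretch? The transition state comes at 55% of the stretch of the path in which the bonds change. Concerning position, the blind forecast that the transition state would be central holds: judged by how far the bond changes have come, the transition state is central.

How high does the saddle point stand? The climb comes out as a barrier of 43.3 kcal/mol in electronic energy above the minimum at the reactant end of the path at B3LYP-D3(BJ)/def2-SVP in the gas phase. Beside it stands a barrier of 49.7 kcal/mol in electronic energy above the minimum at the reactant end of the path at ωB97M-V/def2-TZVP//B3LYP-D3(BJ)/def2-SVP in the gas phase. The blind forecast of 32.0 kcal/mol for the barrier in electronic energy above the minimum at the reactant end of the path at B3LYP-D3(BJ)/def2-SVP in the gas phase was 11.3 kcal/mol too low.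

Do the two breaking bonds change together or one after the other? A single mark for each bond can answer this. C7-O1 is half changed at 40% of the stretch of the path in which the bonds change, and C2-C4 is half changed at 64% of that stretch. At the transition state, C2-C4 is less advanced than C7-O1. As for the sequence, the blind forecast that C7-O1 would change before C2-C4 along the path holds: along the path C7-O1 changes before C2-C4. The forecast that the path would run in one stage holds: the path has a single stage.

The same two bonds are worth reading once more on the product side of the saddle point. 99% into the stretch of the path in which the bonds change, the electronic energy at B3LYP-D3(BJ)/def2-SVP in the gas phase stands at 22.4 kcal/mol above the minimum at the reactant end of the path; C2-C4 is 2.33 Å long (bond order 0.09), C7-O1 is 2.56 Å long (0.01). At 99% of that stretch the path is not yet at its end: the energy there lies 21.4 kcal/mol above the minimum at the product end of the path. The calculation gives a 1.0 kcal/mol reaction energy in electronic energy between the minima at the two ends of the path at B3LYP-D3(BJ)/def2-SVP in the gas phase.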